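Which bonds have to be made and broken when you read `CO[C:2]1=[CH:3][CH2:8][O:5][S@@:4](=O)[CH2:9]1>>CO[C:2]([CH:3]=[CH2:8])=[CH2:9].O=[S:4]=[O:5]` from left to right? Two must break, C9-S4 and C8-O5, and both belong to the ring of the reactant. As drawn, from left to right, this step is a retro-hetero-Diels-Alder loss of sulfur dioxide from a sultine to a diene.

Now take the reactant, `CO[C:2]1=[CH:3][CH2:8][O:5][S@@:4](=O)[CH2:9]1`, and walk round it. What is in its ring? Six atoms: C2, C3, C8, O5, S4 and C9. C2 carries the methoxy group and is joined to C3 by the one carbon-carbon double bond of the ring. C3 bears a single hydrogen. C8 is a methylene group between C3 and the ring oxygen O5, and O5 links C8 to S4. S4 bears a second oxygen outside the ring, doubly bonded as drawn, and it is a stereocentre as drawn. C9 is another methylene group, between S4 and C2.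

What happens when you cut C9-S4 and C8-O5? The ring opens in two places and leaves two fragments: the four carbons C9, C2, C3 and C8 in one, and S4 with its two oxygens in the other. Does a new bond form between atoms that stood apart? No, each remaining change is one of bond order. C9-C2 rises to a double bond, C3-C8 rises to a double bond, C2-C3 drops to a single bond, and O5-S4 rises to a double bond.

And what stands on the right? The diene `[CH2:8]=[CH:3][C:2](=[CH2:9])OC`, with methylene ends at C9 and C8 and the methoxy group on C2, and sulfur dioxide, `O=[S:4]=[O:5]`, in which S4 bears two doubly bonded oxygens.

Gas phase, electronic energies, barriers from the reactant at its lowest located minimum; the geometries come from B3LYP-D3(BJ)/def2-SVP. The transition state computed for this step is the exo one; the endo one lies lower in energy. -4.5 kcal/mol: by so much this step's barrier moves from B3LYP-D3(BJ)/def2-SVP, 19.8 kcal/mol, to B3LYP-D3(BJ)/def2-TZVP, 15.3 kcal/mol. That move has a median of -4.6 kcal/mol in its class (82 steps computed alike) and runs from -5.3 kcal/mol to -3.2 kcal/mol in eight of ten: this step lies inside that span. Add the class's median to a barrier at B3LYP-D3(BJ)/def2-SVP: in eight of ten or more of these steps the sum lay within 1.4 kcal/mol of the barrier at B3LYP-D3(BJ)/def2-TZVP; on a next step of the class allow for as much. This step's own sum, 15.2 kcal/mol, misses its barrier at B3LYP-D3(BJ)/def2-TZVP by 0.1 kcal/mol: within the allowance; without the median added the miss is 4.5 kcal/mol; this step is itself among the 82 steps counted.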